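Read as drawn, the reaction `FC(F)(F)c1cccc(/[CH:5]=[CH:7]\[CH2:1][N:9]=[N+:4]=[N-:2])c1>>FC(F)(F)c1cccc([C@H:5]([N:2]=[N+:4]=[N-:9])[CH:7]=[CH2:1])c1` starts from an azide group on the methylene carbon C1 and an aryl ring on the alkene carbon C5.

As drawn, from left to right, this step is a [3,3]-sigmatropic shift of an allylic azide (Winstein rearrangement).

In the reactant, C1 carries two hydrogens and is joined to C7 by a single bond. C7 carries one hydrogen and stands in a double bond to C5. C5 carries one hydrogen and the aryl ring, whose trifluoromethyl group stands meta to the point of attachment. The aryl ring and C1 are drawn cis across the double bond between C7 and C5. The azide group consists of N9, bonded to C1, the formally positive N4 and the formally negative terminal N2. C1 and C5 are the two ends of the allyl unit, and N9 and N2 are the two ends of the azide group.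

In this step, N2-C5 forms and N9-C1 breaks. In the same step, C1-C7 rises to a double bond and C7-C5 drops to a single bond. In the product, C5 is a stereocentre, drawn in one configuration, that bears hydrogen, the aryl ring, C7 and N2. C1 is the terminal methylene of a new vinyl group, and N9 is now the formally negative terminal nitrogen.

The two barriers told here count from the reactant at its lowest located minimum; in this class one molecule passes through the saddle point; all at B3LYP-D3(BJ)/def2-SVP in the gas phase, the geometries and harmonic frequencies too. To the electronic barrier is added the change in zero-point energy, the energy that a molecule's vibrations keep even at absolute zero. This step shows 26.4 kcal/mol as electronic barrier and 24.9 kcal/mol with zero-point energy, hence a correction of -1.5 kcal/mol. The median of the corrections over 141 counted steps of this class is -1.3 kcal/mol; between -1.6 kcal/mol and -1.1 kcal/mol lie four of five; the step told here lies inside that range. The rule to carry over: electronic barrier less 1.3 kcal/mol gives the barrier with zero-point energy, within 0.3 kcal/mol for at least four in five counted steps. Here: 26.4 kcal/mol less 1.3 kcal/mol leaves 25.1 kcal/mol, against 24.9 kcal/mol computed: 0.2 kcal/mol apart, inside the margin.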